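In `Cl[C:7]([CH:2]=[CH2:1])=[CH2:8].CSC1=CC(=O)[CH:3]=[CH:5]C1=O>>CSC1=CC(=O)[C@@H:3]2[CH2:1][CH:2]=[C:7](Cl)[CH2:8][C@@H:5]2C1=O` the bonds that have to be made are C1-C3 and C8-C5, both between carbon atoms. C1-C2, C7-C8 and C3-C5 each drop to a single bond, and C2-C7 rises to a double bond. C7 keeps its chlorine, and the ring that holds C3 and C5 keeps its sulfur-bound methyl group and both carbonyl groups. In the product `CSC1=CC(=O)[C@@H:3]2[CH2:1][CH:2]=[C:7](Cl)[CH2:8][C@@H:5]2C1=O`, the atoms C1, C2, C7, C8, C5 and C3 make up a new ring of six. The step drawn here, read from left to right, is a Diels-Alder reaction. In the calculation the reacting atoms at the transition state form a ring of six atoms, in the exo arrangement, and the discussion stays with this one saddle point.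

Its height raises several questions. From which starting point is the barrier counted? How far apart do the possible starting points lie? What becomes of the number when the energy of the same structures comes from another level? And where does the path end?

For this discussion, energies are given in electronic energy at ωB97M-V/def2-TZVP//B3LYP-D3(BJ)/def2-SVP in the gas phase and a barrier is counted from the separated molecules, unless something else is named. The saddle point carries a 16.1 kcal/mol barrier in electronic energy above the separated molecules at ωB97M-V/def2-TZVP//B3LYP-D3(BJ)/def2-SVP in the gas phase. A second zero exists: the minimum at the reactant end of the path, the complex of the two partners. The same saddle point then carries a 19.9 kcal/mol barrier in electronic energy above the complex of the two partners at ωB97M-V/def2-TZVP//B3LYP-D3(BJ)/def2-SVP in the gas phase. The two zeros can also be compared with the energies of the optimisation itself. Counted from the complex of the two partners the barrier in electronic energy at B3LYP-D3(BJ)/def2-SVP in the gas phase is 5.9 kcal/mol higher than counted from the separated molecules. The depth of the complex is no sharp number here: in a double-zeta basis close partners borrow each other's basis functions, and that lowers both the complex and the transition state by a few kcal/mol against the separated molecules.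

The next question leaves the structures untouched and changes the energy evaluation alone. One set of structures, the saddle point and the minima on both sides as optimised at B3LYP-D3(BJ)/def2-SVP, gives a barrier in electronic energy above the separated molecules in the gas phase of 9.8 kcal/mol at B3LYP-D3(BJ)/def2-SVP, 19.9 kcal/mol at B3LYP/6-31G(d), 10.0 kcal/mol at PBE0-D3(BJ)/def2-TZVP, 14.2 kcal/mol at ωB97X-D/def2-SVP and 16.1 kcal/mol at ωB97M-V/def2-TZVP. Each value can be read against the level of the geometries. Taking the alternatives one by one, going from B3LYP-D3(BJ)/def2-SVP to B3LYP/6-31G(d)//B3LYP-D3(BJ)/def2-SVP, in electronic energy in the gas phase, raises the barrier, counted from the separated molecules, by 10.1 kcal/mol. In the next comparison, going from B3LYP-D3(BJ)/def2-SVP to ωB97X-D/def2-SVP//B3LYP-D3(BJ)/def2-SVP, in electronic energy in the gas phase, raises the barrier, counted from the separated molecules, by 4.4 kcal/mol. In the third, going from B3LYP-D3(BJ)/def2-SVP to PBE0-D3(BJ)/def2-TZVP//B3LYP-D3(BJ)/def2-SVP, in electronic energy in the gas phase, moves the barrier, counted from the separated molecules, by 0.2 kcal/mol: the two values count as about the same.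

What remains is the far end of the path, the minimum of the product. The step has a -38.4 kcal/mol reaction energy in electronic energy between the minima at the two ends of the path at B3LYP-D3(BJ)/def2-SVP in the gas phase. The path has a -42.1 kcal/mol reaction energy in electronic energy between the minima at the two ends of the path at ωB97M-V/def2-TZVP//B3LYP-D3(BJ)/def2-SVP in the gas phase.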